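`C[C:7](=O)[O:9]/[C:1](C)=[CH:8]\[C:2](C)=[N:6]\c1ccco1>>C[C:7](=O)[N:6](c1ccco1)/[C:2](C)=[CH:8]\[C:1](C)=[O:9]`

`C[C:7](=O)[O:9]/[C:1](C)=[CH:8]\[C:2](C)=[N:6]\C(F)(F)F>>C[C:7](=O)[N:6](C(F)(F)F)/[C:2](C)=[CH:8]\[C:1](C)=[O:9]`

One class holds both reactions shown: taken from left to right as drawn, either one is a 1,5-shift of an acyl group from oxygen to nitrogen.

The two structures differ in one group, the substituent on N6: a 2-furyl ring in the 2-furyl member, a trifluoromethyl group in the trifluoromethyl member. On the left-hand side of each reaction stands an open chain in which C1 is double-bonded to C8 and C2 is double-bonded to N6, with a single bond between C8 and C2. O9 sits on C1 and bears the acetyl group, whose carbonyl carbon is C7: the molecule is an enol acetate at one end and an imine at the other. On the right-hand side the acetyl group stands on N6, which makes that end of the chain an amide, and the other end is a ketone. The bonds change alike in both members. The N6-C7 bond is new, and the O9-C7 bond is lost. C1-O9 rises to a double bond, and C2-C8 rises to a double bond. N6-C2 drops to a single bond, and C8-C1 drops to a single bond. The varied group is bonded directly to N6 on each side, an atom whose bonds change: on the left-hand side N6 holds that group and C2, on the right-hand side that group, C2 and C7. The group's attaching carbon lies two bonds from C2 on both sides, and two bonds from C7 on the right-hand side.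

The level B3LYP-D3(BJ)/def2-SVP and the gas phase are common to the four reaction energies; a difference of 1.0 kcal/mol or less is too close to call; above that, the lower reaction energy is the more negative or less positive one; a reaction energy is, for both members, the difference between the reactant and the product, each at its lowest located minimum, left-hand side subtracted from right-hand side; the same structures, optimised at B3LYP-D3(BJ)/def2-SVP, are used for both kinds of energy, and the harmonic frequencies come from that level; in the free energies the temperature is 298.15 K and each molecule is an ideal gas at 1 atm.

The 2-furyl member's reaction energy in electronic energy amounts to -4.7 kcal/mol, the trifluoromethyl member's to -2.8 kcal/mol; the difference comes to 1.9 kcal/mol, and the lower value belongs to the 2-furyl member.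

The 2-furyl member has a reaction energy of -4.7 kcal/mol in free energy, the trifluoromethyl member one of -2.7 kcal/mol; the difference comes to 2.0 kcal/mol, and the lower value belongs to the 2-furyl member.

Run the trifluoromethyl member's reaction forwards and the 2-furyl member's backwards, on paper: the energy of that exchange is the trifluoromethyl member's reaction energy less the 2-furyl member's.

On going from electronic energy to free energy the reaction energy of the 2-furyl member shifts by 0.0 kcal/mol, the one of the trifluoromethyl member by +0.1 kcal/mol; that takes the difference from +1.9 kcal/mol to +2.0 kcal/mol: a change of 0.1 kcal/mol.

The count for this class covers 169 pairs built from 148 reactions: signs aside, the median is 1.5 kcal/mol for a reaction energy's shift and 0.6 kcal/mol for a difference's change, and 1.1 kcal/mol bounds the change in eight pairs out of ten; a lower member can be named in electronic energy in 108 pairs: in free energy the same member is lower in 98, the other in none, and the call is too close in 10; this pair was itself counted for the class.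

If a pair is a new one of this class, take the difference in free energy to be its value in electronic energy: within 1.1 kcal/mol of that value eight times out of ten; the ranking is kept in 98 of 108 ranked pairs; a difference changes by 0.6 kcal/mol in the median, a reaction energy on its own shifts by 1.5 kcal/mol: at least twice as much; what is measured is the change of the kind of energy, not the error of the harmonic treatment.

Carried over unchanged, this pair's difference would be off by 0.1 kcal/mol, within the 1.1 kcal/mol allowed; in electronic energy as in free energy, the lower reaction energy belongs to the 2-furyl member.

How often such an estimate holds was counted on some computed cases of the class; for further cases it may hold less often.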